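Look at the bonds that have to be made and broken in `C=C/[CH:1]=[N+:3](/C)[O-:9].C[C:2]#[C:5]c1ccccn1>>C=C[C@H:1]1[N:3](C)[O:9][C:2](C)=[C:5]1c1ccccn1`. C1-C5 and O9-C2 are the two new bonds, and as drawn no bond breaks. C1-N3 drops to a single bond. C5-C2, drawn as a triple bond on the left, stands as a double bond on the right. As drawn, from left to right, this step is a 1,3-dipolar cycloaddition of a nitrone to an alkyne.

What else can you read off the drawing? On the left, C1 carries a vinyl group and N3 carries a methyl group and O9. In the alkyne, C2 carries a methyl group and C5 carries the pyridine ring. On the right, C1, N3, O9, C2 and C5 are joined in a ring of five atoms.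

So what is open? How high is the saddle point between these two sides, how much energy separates the sides, and how far do those numbers differ from level to level? The saddle point and the minima on both sides were optimised at B3LYP-D3(BJ)/def2-SVP, and every other level you meet today is a single point on those structures.

One convention comes before any number: what follows is electronic energy at B3LYP-D3(BJ)/def2-SVP in the gas phase, with each barrier counted from the separated molecules, wherever nothing else is named. How high is the saddle point, then? The calculation finds a barrier that comes to 7.6 kcal/mol above the separated molecules, in electronic energy at B3LYP-D3(BJ)/def2-SVP in the gas phase. For the whole step, you have a reaction energy that comes to -47.6 kcal/mol between the separate, relaxed molecules of the two sides, in electronic energy at B3LYP-D3(BJ)/def2-SVP in the gas phase.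

Now change the level. What comes next? Keep the basis set and take PBE0-D3(BJ)/def2-SVP. You now read a barrier that comes to 6.1 kcal/mol above the separated molecules, in electronic energy at PBE0-D3(BJ)/def2-SVP//B3LYP-D3(BJ)/def2-SVP in the gas phase. Beside it stands a reaction energy that comes to -54.8 kcal/mol between the separate, relaxed molecules of the two sides, in electronic energy at PBE0-D3(BJ)/def2-SVP//B3LYP-D3(BJ)/def2-SVP in the gas phase. Set against the geometry's own level, going from B3LYP-D3(BJ)/def2-SVP to PBE0-D3(BJ)/def2-SVP//B3LYP-D3(BJ)/def2-SVP, in electronic energy in the gas phase, lowers the barrier, counted from the separated molecules, by 1.5 kcal/mol.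

Is there another level on that basis set? Yes, ωB97X-D/def2-SVP. Here you find a barrier that comes to 9.7 kcal/mol above the separated molecules, in electronic energy at ωB97X-D/def2-SVP//B3LYP-D3(BJ)/def2-SVP in the gas phase. The step as a whole comes with a reaction energy that comes to -53.8 kcal/mol between the separate, relaxed molecules of the two sides, in electronic energy at ωB97X-D/def2-SVP//B3LYP-D3(BJ)/def2-SVP in the gas phase. Going from B3LYP-D3(BJ)/def2-SVP to ωB97X-D/def2-SVP//B3LYP-D3(BJ)/def2-SVP, in electronic energy in the gas phase, raises the barrier, counted from the separated molecules, by 2.1 kcal/mol.

From here on, let only the basis set change. What does ωB97X-D/6-311+G(d,p) give you? You get a barrier that comes to 12.8 kcal/mol above the separated molecules, in electronic energy at ωB97X-D/6-311+G(d,p)//B3LYP-D3(BJ)/def2-SVP in the gas phase, and for the step a reaction energy that comes to -47.0 kcal/mol between the separate, relaxed molecules of the two sides, in electronic energy at ωB97X-D/6-311+G(d,p)//B3LYP-D3(BJ)/def2-SVP in the gas phase. Going from B3LYP-D3(BJ)/def2-SVP to ωB97X-D/6-311+G(d,p)//B3LYP-D3(BJ)/def2-SVP, in electronic energy in the gas phase, raises the barrier, counted from the separated molecules, by 5.2 kcal/mol.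

One level remains, ωB97X-D/def2-TZVP. What do you write down for it? The saddle point stands at a barrier that comes to 14.6 kcal/mol above the separated molecules, in electronic energy at ωB97X-D/def2-TZVP//B3LYP-D3(BJ)/def2-SVP in the gas phase. For the step, note a reaction energy that comes to -45.9 kcal/mol between the separate, relaxed molecules of the two sides, in electronic energy at ωB97X-D/def2-TZVP//B3LYP-D3(BJ)/def2-SVP in the gas phase. Finally, going from B3LYP-D3(BJ)/def2-SVP to ωB97X-D/def2-TZVP//B3LYP-D3(BJ)/def2-SVP, in electronic energy in the gas phase, raises the barrier, counted from the separated molecules, by 7.0 kcal/mol.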